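Faced with `[c:1]1([O:4][C:10]([CH:7]=[CH2:9])(C)C)[cH:2][c:8]2c(cc1)[nH]c(-c1cc3[nH]c(nc3cc1)-c1ccc3nc[nH]c3c1)n2>>n1c[nH]c2cc(-c3nc4c([nH]3)cc(cc4)-c3[nH]c4[c:8]([C@H:2]([CH2:9][CH:7]=[C:10](C)C)[C:1](=[O:4])C=C4)n3)ccc12`, the forecaster thought first of what the ring bearing the ether oxygen would have to give up. In kind, the step is a Claisen shift of an allyl aryl ether. In the reactant O4 links ring carbon C1 to C10, a tertiary carbon that bears two methyl groups and the vinyl unit of C7 and C9. C2 is the ring carbon next to C1, and it is bonded to C8, a carbon of the ring fusion. Between the two drawings C9-C2 forms and C10-O4 breaks. In the product C1 carries O4 as a carbonyl oxygen, and C7-C10 is drawn as a double bond, while C9-C7, C1-C2 and C8-C2 have become single bonds.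

The forecaster reasoned that the product would lose the benzene ring, and that this cost should weigh on the barrier. The forecaster reasoned that two features should bring that barrier below the one of a plain allyl aryl ether. Tertiary C10 and its two methyl groups should weaken the carbon-oxygen bond, and they should stabilise the partial positive charge and allyl character of a dissociative transition state. The forecaster judged attack at C2 to be easier than on an isolated benzene ring, since the C2-C1 bond should have enhanced double-bond character. The forecaster expected the imidazole unit to stay conjugated in the product. The forecaster concluded that the barrier would reflect both savings set against the cost to the ring.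

The forecaster pictured a transition state early in bond formation, with both partial bonds long. An allyl-like fragment would lie between an aryloxy-like unit and the ring. The tertiary centre should stretch C10-O4 beyond the unsubstituted case. C9-C2 should stay slightly longer than C10-O4, since the weak bond should break in advance of the new one.

Throughout what comes next, numbers mean gas-phase electronic energy, measured from the starting minimum. A neural network potential named OrbMol v2 yielded both energies and geometries. For the step as drawn, the calculation gives a 31.4 kcal/mol barrier. The blind forecast of 29.0 kcal/mol for the barrier was 2.4 kcal/mol too low. The balance of the step is a reaction energy of 2.4 kcal/mol, from one end of the path to the other. The path started from a single initial conformer.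

Now the saddle point itself. The bond orders are Wiberg values, from GFN2-xTB. Around C2 the structure has C1-C2 with a bond order of 1.21 at the saddle point and C8-C2 with a bond order of 1.21. At the oxygen it shows O4-C1 with a bond order of 1.43. The allyl unit carries C7-C10 with a bond order of 1.40 and C9-C7 with a bond order of 1.48. The two bonds that form and break appear as C9-C2 with a bond order of 0.35 and C10-O4 with a bond order of 0.29.

The lengths remain. In the product the new bond appears as C9-C2 measuring 1.56 Å at the product end of the path. The computed saddle point has C9-C2 of length 2.16 Å in the transition state. The forecast of 2.45 Å for C9-C2 was 0.29 Å too long. On the oxygen side, the reactant has C10-O4 measuring 1.45 Å in the path's first minimum. The saddle point shows C10-O4 measuring 2.09 Å at the saddle point. The guess of 2.40 Å for C10-O4 was 0.31 Å too long. The potential approximates ωB97M-V with def2-TZVPD. The energy of the saddle point was lowered by three tenths of a kcal/mol, to match DFT on related steps.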